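`C[S@@+:4]([CH2-:1])[CH2:9][CH2:5]c1ccco1`

A: Start at the sulfur. S4 bears the positive charge and three carbons: a methyl group, the methylene carbon C1 with the negative charge, and C9. C9 is joined to C5, and C5 carries H5 and a furan ring, attached at the ring carbon next to the oxygen. The furan ring has five ring atoms, one of them oxygen. The step as drawn is `C[S@@+:4]([CH2-:1])[CH2:9][CH2:5]c1ccco1>>C[S:4][CH3:1].c1coc([CH:5]=[CH2:9])c1`.

B: C1 stands directly on S4, and C5 reaches S4 through C9. On the right-hand side the former H5 is bonded to C1, and S4 is a neutral sulfide sulfur with two methyl groups. The methyl group on S4 has no changing bond in the drawing.

A: Yes: H5-C1 forms, H5-C5 breaks and C9-S4 breaks. C5-C9 rises to a double bond, and C9 becomes the methylene end of the alkene, with the furan ring on C5. As drawn, from left to right, this step is an alpha',beta elimination of a free sulfonium ylide over five centres, the ylide carbon taking the beta hydrogen, giving an alkene and a sulfide.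

B: Then state the conventions for the numbers.

A: Unless something else is named, an energy here is an electronic energy at B3LYP-D3(BJ)/def2-SVP in the gas phase and a barrier is counted from the minimum at the reactant end of the path. Charges are IAO charges and bond orders are Wiberg bond orders in the IAO basis.

B: Now the path from the reactant end. Where does the transition state lie?

A: 32% of the stretch of the path in which the bonds change lies before the transition state. The bonds to look at are H5-C1, H5-C5 and C9-S4. At 32% of the stretch of the path in which the bonds change, the electronic energy at B3LYP-D3(BJ)/def2-SVP in the gas phase is 6.2 kcal/mol above the minimum at the reactant end of the path, with H5-C1 at 1.64 Å (bond order 0.31), H5-C5 at 1.25 Å (0.62), C9-S4 at 2.22 Å (0.51).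

B: How high is the barrier?

A: The calculation gives a 6.2 kcal/mol barrier at B3LYP-D3(BJ)/def2-SVP in the gas phase, in electronic energy, above the minimum at the reactant end of the path. Beside it stands a 13.0 kcal/mol barrier at ωB97M-V/def2-TZVP//B3LYP-D3(BJ)/def2-SVP in the gas phase, in electronic energy, above the minimum at the reactant end of the path.

B: And how far have the three bonds come at the transition state?

A: At the transition state the three forming and breaking bonds stand, on average, at 31% of their change in bond order; under 40% counts as early and over 60% as late, so it is early; the per cent of the stretch measures something else, the place on the way.

B: Does any of the three stand ahead of the others at that point?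

A: H5-C1, H5-C5 and C9-S4 are about equally far along at the transition state.

B: Along the path, do H5-C5 and H5-C1 change together or one after the other?

A: Along the path H5-C5 and H5-C1 change together. The path has a single stage.

B: What do H5-C1, H5-C5 and C9-S4 show beyond the transition state?

A: At 73% of the stretch of the path in which the bonds change, the electronic energy at B3LYP-D3(BJ)/def2-SVP in the gas phase is 24.3 kcal/mol below the minimum at the reactant end of the path, with H5-C1 at 1.11 Å (bond order 0.91), H5-C5 at 2.09 Å (0.04), C9-S4 at 2.49 Å (0.17). The point at 73% of that stretch is not the path's end: its energy stands 16.6 kcal/mol above the minimum at the product end of the path. For the step the calculation finds a -40.9 kcal/mol reaction energy at B3LYP-D3(BJ)/def2-SVP in the gas phase, in electronic energy, between the minima at the two ends of the path.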